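At first sight the forecaster pictured the two bridging nitrogens as the part of the molecule to watch. The step as drawn is `COC(=O)[C@:1]12C(C)(C)C[C@H:2]([CH:6]=[N:3]1)[N:4]=[N:5]2>>COC(=O)[C:1]1=[N:3][CH:6]=[CH:2]CC1(C)C.[N:4]#[N:5]`. Read the reactant atom by atom. C1 carries the ester group and is joined to N3, to N5 and to the carbon with the two methyl groups. C2 is joined to N4, to C6 and to a ring methylene. N3 and C6 share a double bond, and so do N4 and N5. Three bridges of two atoms each therefore span C1 and C2. On the product side, C1-N5 and N4-C2 break, and N4 and N5 leave as dinitrogen. C1-N3 rises to a double bond, C2-C6 rises to a double bond, N4-N5 rises to a triple bond, and C6-N3 drops to a single bond. The organic product `COC(=O)C1=NC=CCC1(C)C` is a six-membered ring that keeps the ester group and both methyl groups.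

As drawn, from left to right, this step is a retro-Diels-Alder loss of dinitrogen from the bicyclic adduct of an azine and an alkene.

The forecaster reasoned that C1 would be helped by the ester group and by the forming imine. To the forecaster, C2 was a simple secondary centre with no such help at the outset. It expected C1-N5 to stretch clearly further than N4-C2. The forecaster reasoned that the pull of dinitrogen would be strong, so the transition state should come early. Both bonds should then be stretched only moderately. The forecaster judged this loss of dinitrogen to be feasible but not spontaneous. It expected the new conjugation to bring the barrier down somewhat from that of a saturated frame.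

Now the calculation, energies first. Unless the sentence names something else, read every energy as electronic energy at ωB97M-V/def2-TZVP on geometries from B3LYP-D3(BJ)/def2-SVP in the gas phase and every barrier as measured from the reactant at its lowest located minimum. The step as a whole comes out with a reaction energy that comes to -35.6 kcal/mol in electronic energy between the separate, relaxed molecules of the two sides at ωB97M-V/def2-TZVP//B3LYP-D3(BJ)/def2-SVP in the gas phase. Next comes the climb to the saddle point. Level after level on the same structures (the saddle point and the minima on both sides, from B3LYP-D3(BJ)/def2-SVP), the barrier in electronic energy above the reactant at its lowest located minimum in the gas phase reads 6.1 kcal/mol at B3LYP-D3(BJ)/def2-SVP, 5.8 kcal/mol at B3LYP-D3(BJ)/6-31G(d), 8.3 kcal/mol at M06-2X/6-311+G(d,p), 9.8 kcal/mol at ωB97X-D/6-311+G(d,p) and 9.6 kcal/mol at ωB97M-V/def2-TZVP. The blind forecast of 32.0 kcal/mol for the barrier in electronic energy above the reactant at its lowest located minimum at ωB97M-V/def2-TZVP//B3LYP-D3(BJ)/def2-SVP in the gas phase proved 22.4 kcal/mol too high.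

The structure at the top of that climb has a single imaginary frequency of 484i cm-1, and the path runs in one stage. Take the bond at the ester carbon to begin with. The optimised reactant has C1-N5 at 1.52 Å at the reactant end of the path, and the saddle point structure has C1-N5 at 1.84 Å at the transition state. The forecast of 2.15 Å for C1-N5 proved 0.31 Å too long.

The other bridgehead is next. Its bond appears as N4-C2 at 1.51 Å at the reactant end of the path, set against N4-C2 at 1.79 Å at the transition state. The forecast of 1.95 Å for N4-C2 proved 0.16 Å too long. N4-C2 at the transition state, 1.79 Å, is shorter than C1-N5, 1.84 Å.

Lengths alone leave open how far the electrons have moved. The bond orders are of Wiberg's kind, in the IAO basis and the charges are IAO charges, at B3LYP-D3(BJ)/def2-SVP. The two breaking bonds stand at C1-N5 with a bond order of 0.56 at the transition state and N4-C2 with a bond order of 0.60. The leaving nitrogens show N5-N4 with a bond order of 2.32. Around the new ring the calculation has C1-N3 with a bond order of 1.25, C2-C6 with a bond order of 1.21 and C6-N3 with a bond order of 1.60.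

How far along is each breaking bond at that point? C1-N5 has made 39% of its change in bond order, and N4-C2 has made 35% of its change in bond order. The two breaking bonds have made 37% of their change in bond order on average. C1-N5 and N4-C2 are about equally far along at the transition state, and along the path C1-N5 and N4-C2 change together. The blind forecast that the transition state would be early holds: this is an early transition state.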